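The bonds to be made and broken sit on the labelled atoms of `Br[C:1]#[N+:8][O-:3].COC[C:4](C(F)F)=[O:9]>>COC[C@@:4]1(C(F)F)[O:3][N:8]=[C:1](Br)[O:9]1`.

The step drawn here, read from left to right, is a 1,3-dipolar cycloaddition of a nitrile oxide to a carbonyl group.

C1-O9 and O3-C4 have to be made, and no bond has to be broken outright: every atom of both molecules stays in the product, and the other changes are changes of bond order between atoms that remain joined. One molecule is the nitrile oxide `Br[C:1]#[N+:8][O-:3]`, a chain of three heavy atoms with a bromine at its carbon end. Bromine stands on C1, C1 is joined to N8 by a triple bond, and N8 is joined to O3 by a single bond. N8 carries the formal positive charge and O3 the formal negative charge, and the molecule as a whole is neutral. The other molecule is the ketone `COC[C:4](C(F)F)=[O:9]`. Its carbonyl carbon C4 is double-bonded to O9 and carries two carbon groups, a methoxymethyl group and a difluoromethyl group. The ether oxygen and the two fluorines stand outside the list of bonds that change.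

O3 bonds to C4, and O9 bonds to C1, each end of the nitrile oxide chain taking one end of the carbonyl group. C1-N8 goes from a triple to a double bond, and O9-C4 drops to a single bond. O3-N8 is drawn as a single bond on both sides of the arrow.

The product `COC[C@@:4]1(C(F)F)[O:3][N:8]=[C:1](Br)[O:9]1` has a new five-membered ring made of C4, O3, N8, C1 and O9, and the two formal charges are gone. C1 keeps its bromine, and C4, now bonded to two ring oxygens, keeps both carbon groups and is a stereocentre.

In this class two molecules meet at the saddle point; level, geometries and harmonic frequencies: B3LYP-D3(BJ)/def2-SVP, gas phase; both barriers count from the separated molecules.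

Added here is the change in zero-point energy, the energy that a molecule's vibrations keep even at absolute zero.

A correction of +0.9 kcal/mol leads from 6.2 kcal/mol in electronic energy to 7.1 kcal/mol with zero-point energy.

Four in five of 47 counted reactions of the class show a correction from +0.7 kcal/mol to +1.7 kcal/mol, median +1.0 kcal/mol.

For a further reaction of the class: its electronic barrier plus 1.0 kcal/mol, margin 0.7 kcal/mol: enough in at least four of five counted reactions.

This reaction's own sum, 7.2 kcal/mol, misses the computed 7.1 kcal/mol by 0.1 kcal/mol: inside the margin.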